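`CS[C:7]([O:8][CH2:2][C:3](c1ccco1)=[CH2:9])=[S:4]`

Start with what is on the drawing. C7 carries a methylthio group, a double bond to S4 and a single bond to O8. O8 is tied to the methylene carbon C2, and C2 is joined to C3. C3 carries a furan ring and, through its double bond, the terminal methylene carbon C9. The reaction as drawn is `CS[C:7]([O:8][CH2:2][C:3](c1ccco1)=[CH2:9])=[S:4]>>CS[C:7](=[O:8])[S:4][CH2:9][C:3](c1ccco1)=[CH2:2]`.

As drawn, from left to right, this step is a concerted [3,3] rearrangement of an O-allylic thiono compound to the S-allylic thiolo compound.

Comparing the two sides, S4-C9 forms and O8-C2 breaks. C7-O8 rises to a double bond and S4-C7 drops to a single bond. C2-C3 rises to a double bond and C3-C9 drops to a single bond. At the transition state the reacting atoms O8, C2, C3, C9, S4 and C7 form a ring of six atoms, in a boat shape.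

The forecaster reasoned that a shift through this ring would have a single transition state and no intermediate. The path should therefore run in one stage. The forecaster argued that trading a carbon-sulfur double bond for a carbon-oxygen double bond would make the step strongly downhill. It reasoned that such a step should have an early transition state, on the reactant side. The forecaster pictured sulfur reaching C9 at long range while O8-C2 would still be only a little stretched. It expected S4-C9 to change before O8-C2 along the path. The forecaster judged that the furan ring on C3 and the methylthio group on C7 would ease the barrier and that the boat would add to it. From these it guessed a figure for the barrier.

Now for the path itself. Energies are given in electronic energy at B3LYP-D3(BJ)/def2-SVP in the gas phase, unless something else is named, and a barrier is counted from the minimum at the reactant end of the path. Bond orders are Wiberg bond orders in the IAO basis and charges are IAO charges.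

The atoms to watch are S4, C9, O8 and C2: at 2% of the stretch of the path in which the bonds change the electronic energy at B3LYP-D3(BJ)/def2-SVP in the gas phase is 14.1 kcal/mol above the minimum at the reactant end of the path, with S4-C9 at 2.82 Å (bond order 0.06), O8-C2 at 1.49 Å (0.85).

Where does the transition state lie? The transition state comes at 38% of the stretch of the path in which the bonds change. The blind forecast that the transition state would be early does not hold: the two forming and breaking bonds have made 42% of their change in bond order at the transition state, on average: by that measure (under 40% early, over 60% late) it is central; where it lies on the way, in per cent of the stretch, is another measure.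

How high is the climb? It comes out as a 29.4 kcal/mol barrier in electronic energy above the minimum at the reactant end of the path at ωB97M-V/def2-TZVP//B3LYP-D3(BJ)/def2-SVP in the gas phase. Beside it stands a 24.3 kcal/mol barrier in electronic energy above the minimum at the reactant end of the path at B3LYP-D3(BJ)/def2-SVP in the gas phase. The blind forecast of 26.0 kcal/mol for the barrier in electronic energy above the minimum at the reactant end of the path at B3LYP-D3(BJ)/def2-SVP in the gas phase lies 1.7 kcal/mol over the calculated value and counts as a hit.

Do S4-C9 and O8-C2 change together or one after the other? S4-C9 reaches half of its change at 50% of the stretch of the path in which the bonds change, and O8-C2 reaches half of its change at 38% of that stretch. On the sequence of these two bonds, the blind forecast that S4-C9 would change before O8-C2 along the path has the numbers leaning against it: they put O8-C2 ahead, though not by enough on every measure for a firm call. For the course of the path as a whole, the forecast that the path would run in one stage holds: along the path the bonds change in one stage.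

Back to S4-C9 and O8-C2: at 100% of the stretch of the path in which the bonds change the electronic energy at B3LYP-D3(BJ)/def2-SVP in the gas phase is 2.6 kcal/mol above the minimum at the reactant end of the path, with S4-C9 at 1.96 Å (bond order 0.90), O8-C2 at 2.50 Å (0.03).

The point at 100% of that stretch is not the path's end: its energy stands 14.9 kcal/mol above the minimum at the product end of the path. The calculation gives a -12.3 kcal/mol reaction energy in electronic energy between the minima at the two ends of the path at B3LYP-D3(BJ)/def2-SVP in the gas phase.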